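In `CC(C)C[C:2](=[O:5])[Si:6](C)(C)C>>CC(C)C[C:2][O:5][Si:6](C)(C)C`, Si6-O5 has to be made and Si6-C2 has to be broken. The step drawn here, read from left to right, is a 1,2-shift of silicon from carbon to oxygen in an acylsilane. On the left stands the acylsilane `CC(C)C[C:2](=[O:5])[Si:6](C)(C)C`, a neutral molecule without a ring. Its carbonyl carbon C2 has three neighbours: O5 through a double bond, Si6 through a single bond, and the methylene carbon of an isobutyl group through a single bond. That methylene carbon leads on to a carbon bearing two methyl groups and one hydrogen. O5 is terminal and is bonded to C2 alone. Si6 has four single bonds, three of them to methyl groups and the fourth to C2. On the right stands `CC(C)C[C:2][O:5][Si:6](C)(C)C`, a neutral siloxycarbene. Its C2 has two neighbours, the methylene carbon and O5, each through a single bond, and it carries no hydrogen and no formal charge. C2-O5 drops to a single bond. O5 bridges C2 and Si6, with two single bonds. The fourth bond of Si6 runs to O5, and the three methyl groups complete its set of neighbours. The energies are electronic, in the gas phase; a reaction energy is the difference between the reactant and the product, each at its lowest located minimum; one set of geometries, optimised at B3LYP-D3(BJ)/def2-SVP, serves both levels. The reaction energy of this step is 30.2 kcal/mol at B3LYP-D3(BJ)/def2-SVP, 23.5 kcal/mol at ωB97M-V/def2-TZVP: the reaction energy shifts by -6.7 kcal/mol. For this class (105 counted steps), the shift has a median of -6.6 kcal/mol, eight of ten from -6.9 kcal/mol to -6.3 kcal/mol; this step is among those counted and lies inside that span. For a further step in this class, take 6.6 kcal/mol off its reaction energy at B3LYP-D3(BJ)/def2-SVP to estimate the one at ωB97M-V/def2-TZVP, allowing 0.3 kcal/mol, that span's farthest reach from its median; such a margin covers the move from one level to the other and says nothing of the error left at the second. On this step: 30.2 kcal/mol less 6.6 kcal/mol gives 23.6 kcal/mol, where ωB97M-V/def2-TZVP gives 23.5 kcal/mol, a gap of 0.1 kcal/mol, inside the margin.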